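In `Clc1ccccc1[C@@H:7]1[CH:2]=[CH:5][CH2:11][CH:8]=[CH:9]1>>Clc1ccccc1-[c:7]1[cH:2][cH:5][cH:11][cH:8][cH:9]1.[H][H]`, one bond has to be made, H7-H11, and two have to be broken, H7-C7 and C11-H11. The step drawn here, read from left to right, is a loss of dihydrogen from a cyclohexa-1,4-diene to an arene. The reactant `Clc1ccccc1[CH:7]1[CH:2]=[CH:5][CH2:11][CH:8]=[CH:9]1` consists of two rings joined by a single bond. One is a benzene ring with a chlorine atom on the carbon next to the point of attachment; none of its bonds stands among those that change. The other is the six-membered diene ring, made up of C7, C2, C5, C11, C8 and C9. C7 is the ring atom that carries the chlorinated benzene ring, and it also bears H7. C11 is the methylene carbon across the ring from C7, and it bears H11 and one further hydrogen. Two atoms lie on each path between these two carbons: C2 and C5 on one side, C9 and C8 on the other. C2-C5 and C8-C9 are the double bonds of the reactant, while C7-C2, C7-C9, C5-C11 and C11-C8 are single bonds. The two departing hydrogens are attached to different carbons, and the new bond H7-H11 joins them in one molecule. C7-C2, C7-C9, C5-C11 and C11-C8 each gain double-bond character; C2-C5 and C8-C9 each drop from a localised double bond to an arene ring bond. The products are `[H][H]` and `Clc1ccccc1-[c:7]1[cH:2][cH:5][cH:11][cH:8][cH:9]1`, whose new feature is a second benzene ring: C7 now bears the chlorinated ring and no hydrogen, and C11 bears one hydrogen. Gas phase, electronic energies, barriers from the reactant at its lowest located minimum; the geometries come from B3LYP-D3(BJ)/def2-SVP. This step's barrier reads 45.9 kcal/mol at B3LYP-D3(BJ)/def2-SVP and 49.4 kcal/mol at ωB97M-V/def2-TZVP, a move by +3.5 kcal/mol. The class's own record, 73 steps computed alike: a median move of +3.6 kcal/mol, eight of ten from +3.2 kcal/mol to +4.0 kcal/mol: this step lies inside that span. What to allow for on a next step of this class computed alike: 0.4 kcal/mol around the barrier at B3LYP-D3(BJ)/def2-SVP with the class's median added, as in eight of ten or more of these steps. On this step itself 45.9 kcal/mol with the median added gives 49.5 kcal/mol, 0.1 kcal/mol from the 49.4 kcal/mol at ωB97M-V/def2-TZVP: within that allowance.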